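Which bonds have to be made and broken in `C1COC([C@@H:8]2O[CH2:6][CH:3]=[CH:4]2)O1>>C1COC([c:8]2o[cH:6][cH:3][cH:4]2)O1.[H][H]`? H8-H6 has to be made, between two hydrogens that start on separate carbons. H8-C8 and C6-H6 have to be broken.

The step drawn here, read from left to right, is a loss of dihydrogen from a five-membered ring (a 1,4-elimination across the ring).

What is the molecule on the left? It is a dihydrofuran carrying a dioxolane ring. The five-membered ring of the dihydrofuran runs from C8 to the ring oxygen, on to C6, then to C3 and C4, and closes back to C8. Its one double bond lies between C3 and C4. The dioxolane is a second five-membered ring, with two oxygens and two methylene carbons, and it is joined to C8 through the carbon that stands between its two oxygens.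

What sits at the two carbons that give up hydrogen? C8 bears H8, the ring oxygen, C4 and the dioxolane carbon, and it is a stereocentre as drawn. C6 is a methylene carbon: it bears H6, a second hydrogen with no label, the ring oxygen and C3. Both carbons are bonded to the ring oxygen, and each is bonded to one end of the double bond.

What happens to the carbon skeleton between them? C8-C4 rises to a double bond, C3-C6 rises to a double bond, and C4-C3 drops to a single bond.

What is new on the right? A furan ring now stands in place of the dihydrofuran, with C8 bearing the dioxolane and no hydrogen, and C6 bearing one hydrogen. The second product is dihydrogen.

Geometries from B3LYP-D3(BJ)/def2-SVP; on them electronic energies in the gas phase, barriers from the reactant at its lowest located minimum. 53.5 kcal/mol at B3LYP-D3(BJ)/def2-SVP, 56.3 kcal/mol at ωB97M-V/def2-TZVP: this step's barrier moves by +2.8 kcal/mol between the two. Among the 149 steps of its class computed alike the median move is +2.8 kcal/mol; between +2.2 kcal/mol and +3.6 kcal/mol lie eight of ten: this step lies inside that span. Add the class's median to a barrier at B3LYP-D3(BJ)/def2-SVP: in eight of ten or more of these steps the sum lay within 0.8 kcal/mol of the barrier at ωB97M-V/def2-TZVP; on a next step of the class allow for as much. Held against this step: the sum, 56.3 kcal/mol, lies 0.0 kcal/mol from the barrier at ωB97M-V/def2-TZVP, 56.3 kcal/mol: inside the allowance.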